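Which bonds are made and broken in `O=[c:9]1[o:6][c:2](-c2ccc(Oc3ccccc3)cc2)[n:1][s:7]1>>O=[C:9]=[O:6].c1ccc(Oc2ccc([C:2]#[N+:1][S-:7])cc2)cc1`, starting from C2-O6 and S7-C9?

The step drawn here, read from left to right, is a loss of carbon dioxide from a 1,3,4-oxathiazol-2-one to a nitrile sulfide.

Two bonds break, C2-O6 and S7-C9, and no bond forms between atoms that were apart in the reactant. The reactant `O=[c:9]1[o:6][c:2](-c2ccc(Oc3ccccc3)cc2)[n:1][s:7]1` is one molecule built on a five-membered ring, and it carries no formal charges. In that ring, C9 is a carbonyl carbon: besides its exocyclic oxygen it is bonded to O6 and to S7. O6 links C9 to C2, C2 is double-bonded to N1, and N1 is bonded to S7, which closes the ring. C2 has three partners, namely N1, O6 and a carbon of its aryl substituent. That substituent is a benzene ring with a phenoxy group para to C2, and the phenoxy oxygen joins the two benzene rings.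

The product side holds two separate molecules. One is carbon dioxide, `O=[C:9]=[O:6]`, made up of C9, O6 and the exocyclic oxygen. With S7-C9 and C2-O6 broken, C9 has the two oxygens as its partners, and C9-O6 rises to a double bond. The other is the nitrile sulfide `[S-:7][N+:1]#[C:2]c1ccc(Oc2ccccc2)cc1`, which holds C2, N1, S7 and the aryl substituent. C2-N1, a double bond in the ring, is drawn there as a triple bond. N1 bears a formal positive charge. S7 is a terminal atom with N1 as its one partner, and it bears a formal negative charge.

A reaction energy is the difference between the separate, relaxed molecules of the two sides; the comparison is of electronic energies in the gas phase; only the level of the energy changes: the geometries are those of B3LYP-D3(BJ)/def2-SVP.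

For this step the calculation gives a reaction energy of 9.9 kcal/mol at B3LYP/def2-SVP and of 14.8 kcal/mol at B3LYP-D3(BJ)/def2-SVP, a shift of +4.9 kcal/mol.

Within the class, over 261 counted steps, shifts run from +4.5 kcal/mol to +5.3 kcal/mol in eight cases of ten, with a median of +4.8 kcal/mol; among those counted, this step lies inside that span.

As to a further step of the class, the reaction energy at B3LYP-D3(BJ)/def2-SVP is estimated as the one at B3LYP/def2-SVP plus 4.8 kcal/mol, usually to within 0.5 kcal/mol (how far the span above reaches from its median); such a margin covers the move from one level to the other and says nothing of the error left at the second.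

Worked on this step, 9.9 kcal/mol plus 4.8 kcal/mol makes 14.7 kcal/mol, against 14.8 kcal/mol at B3LYP-D3(BJ)/def2-SVP, a gap of 0.1 kcal/mol, inside the margin.

How often such an estimate holds was counted on some computed cases of the class; for further cases it may hold less often.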